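Start at the reactant end of the path, with every bond still as drawn in the two separate molecules: `C/[N+:5]([CH2-:3])=[CH:2]\C#N.C/[CH:9]=[CH:1]/C=O>>C[N:5]1[CH2:3][C@H:1](C=O)[C@@H:9](C)[C@H:2]1C#N`. As drawn, from left to right, this step is a 1,3-dipolar cycloaddition of an azomethine ylide to an alkene.

Ylide, atom by atom: `[CH2-:3]/[N+:5](C)=[CH:2]/C#N` has three reacting atoms in a row, C3, N5 and C2. C3 is a methylene end and carries the formal negative charge. N5 sits in the middle, carries the formal positive charge and bears a methyl group. C2 has a double bond to N5 and bears one hydrogen and the cyano group. As drawn, the cyano group on C2 stands cis to the methyl group on N5.

Now the alkene, `C/[CH:9]=[CH:1]/C=O`, a small unsaturated aldehyde drawn trans. Its double bond joins C9 and C1. C9 bears a methyl group and one hydrogen. C1 bears one hydrogen and the formyl group, so the aldehyde's carbonyl carbon is attached directly to a reacting atom.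

Pair up the ends and two bonds form, C2-C9 and C3-C1. C2-C9 joins the carbon with the cyano group to the carbon with the methyl group. C3-C1 joins the methylene end to the carbon with the formyl group. C9-C1 drops to a single bond, and so does C2-N5. Every pair of atoms bonded in the two molecules stays bonded in the product, so nothing is cut outright.

The product, `C[C@H:9]1[C@@H:2](C#N)[N:5](C)[CH2:3][C@@H:1]1C=O`, is a saturated five-membered ring with one nitrogen and no formal charges. Going round it: N5, C3, C1, C9, C2 and back to N5. N5 keeps its methyl group, C1 its formyl group, C9 its methyl group and C2 its cyano group, while C3 is a plain ring methylene. Note for later: C1, C9 and C2 are three neighbouring stereocentres in a row, each with one hydrogen and one substituent. As drawn, the cyano and formyl groups come through the step unchanged.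

Between the two ends, this path passes through a transition state of exo shape, with the formyl group's carbonyl s-cis to the reacting C9-C1 double bond.

A bond's progress is the share made of its change in Wiberg bond order from end to end of the path; the energies, electronic, in the gas phase, at B3LYP-D3(BJ)/def2-SVP, count from the complex of the two partners. The barrier comes to 3.6 kcal/mol, the reaction energy to -36.9 kcal/mol. The saddle point in numbers: C2-C9 2.23 Å (bond order 0.34) and C3-C1 2.62 Å (bond order 0.20). 27%: so far, on the mean, the two forming bonds have come at the saddle point; over 258 steps of the class, computed alike, the median is 27%, and the middle eight tenths run from 20% to 30%: this step lies inside that span. Cut in two at their median reaction energy, -43.0 kcal/mol, these steps stand so: the more downhill half has its saddle points at a median of 26%, the other half at 27%: within a point of each other: in this class the two halves do not part; this step is of the less downhill half. Three classes computed alike, in the order of their median reaction energies, each with that median and with the median of how far the bonds have come at its saddle points: this step's class, 258 steps: -43.0 kcal/mol, 27%; a 1,3-dipolar cycloaddition of an azide to an alkene, 434 steps: -21.0 kcal/mol, 35%; a [2+2] cycloreversion of a beta-lactam to an alkene and an isocyanate, 34 steps: +13.8 kcal/mol, 66%. On a next step of this step's class allow for 7 points to either side of the class's median: eight of ten or more of its steps lie within that. For steps of this kind the more reliable ωB97M-V/def2-TZVP puts the reaction energy about 9 kcal/mol lower than B3LYP-D3(BJ)/def2-SVP does, which would make it about -46 kcal/mol for this step. At ωB97M-V/def2-TZVP the median reaction energy for this step's class would be about -52 kcal/mol in place of -43.0 kcal/mol.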